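`C1CC1[N+:8](=[CH2:3])[O-:6].FC(F)C[C:1]#[CH:7]>>FC(F)C[C:1]1=[CH:7][O:6][N:8](C2CC2)[CH2:3]1`

`COC(=O)C[N+:8](=[CH2:3])[O-:6].FC(F)C[C:1]#[CH:7]>>COC(=O)C[N:8]1[CH2:3][C:1](CC(F)F)=[CH:7][O:6]1`

The two reactions drawn here belong to one class: read from left to right, each is a 1,3-dipolar cycloaddition of a nitrone to an alkyne.

In both the cyclopropyl member and the (methoxycarbonyl)methyl member, the alkyne is the same molecule: a terminal alkyne whose C7 carries hydrogen and whose C1 carries a methylene group bearing a difluoromethyl group. The nitrone core is also the same: a methylene carbon, C3, doubly bonded to a positively charged N8, which also holds a negatively charged O6. Two bonds form in each reaction: C3-C1 and O6-C7. No bond is drawn as breaking. C3-N8 drops to a single bond, and C1-C7 goes from a triple to a double bond. N8-O6 is drawn as a single bond in reactant and product alike, and the product carries no formal charges. The one group that is changed is the substituent on N8: in the cyclopropyl member, a cyclopropyl ring joined through one ring carbon; in the (methoxycarbonyl)methyl member, a methylene carbon carrying a methyl ester. N8 forms no new bond itself, and the group sits next to C3 and O6, each of which gains a bond. Each product is a five-membered ring of N8, C3, C1, C7 and O6, with a double bond C1-C7, the substituent on N8 and the fluorinated side chain on C1.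

One set of geometries, from the gas phase, serves both media; electronic energy and the level B3LYP-D3(BJ)/def2-SVP apply to every barrier here; the zero of both barriers is the separated molecules; a gap is called only where it is larger than 1.0 kcal/mol.

For the cyclopropyl member the barrier in the gas phase is 8.3 kcal/mol, for the (methoxycarbonyl)methyl member it is 3.6 kcal/mol; the (methoxycarbonyl)methyl member's is the lower by 4.7 kcal/mol.

In a conductor-like polarizable continuum model of toluene one finds a barrier of 10.4 kcal/mol for the cyclopropyl member and of 6.6 kcal/mol for the (methoxycarbonyl)methyl member; the (methoxycarbonyl)methyl member's is the lower by 3.8 kcal/mol.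

The barriers move by +2.1 kcal/mol for the cyclopropyl member and by +3.0 kcal/mol for the (methoxycarbonyl)methyl member between the gas phase and the conductor-like model of toluene; the gap between the two, counted as the (methoxycarbonyl)methyl member's barrier less the cyclopropyl member's, changes from -4.7 kcal/mol to -3.8 kcal/mol, by 0.9 kcal/mol.

Across 266 counted pairs of 274 reactions in this class, a gap moves by 0.2 kcal/mol in the median where a barrier moves by 2.2 kcal/mol (sizes alone), and by 0.4 kcal/mol or less in eight pairs of ten; among the 183 pairs with a called gap in the gas phase the order is the same in the conductor-like model of toluene for 173, the other way round for none and too close to call for 10; the count takes in this pair too.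

With a further pair of the class in view, the estimate of the gap in the conductor-like model of toluene is the gap in the gas phase, to within 0.4 kcal/mol in eight cases of ten; against a gap's 0.2 kcal/mol, a barrier's own median move is 2.2 kcal/mol: twice as much or more; the 0.4 kcal/mol comes from the spread of the gaps' moves and says nothing of the error of the continuum model.

Here the gap moves by 0.9 kcal/mol, which is beyond the allowance of 0.4 kcal/mol; the (methoxycarbonyl)methyl member has the lower barrier in the gas phase and in the conductor-like model of toluene alike: the order holds.

How often such an estimate holds was counted on some computed cases of the class; for further cases it may hold less often.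

B3LYP-D3(BJ)/def2-SVP puts the gas-phase barriers too low: on the same geometries ωB97M-V/def2-TZVP gives 13.8 kcal/mol for the cyclopropyl member and 10.9 kcal/mol for the (methoxycarbonyl)methyl member.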